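Step to work through, as drawn: `C[C:6](C(=[OH+])/[CH:5]=[CH:8]/Cl)=[CH2:9]>>C[C+:6]1C(O)=[CH:5][C@H:8](Cl)[CH2:9]1`. On the left, C8 carries the chlorine and one hydrogen and is double-bonded to C5. C9 is a methylene end, double-bonded to C6, and C6 also carries a methyl group. C5 and C6 both hang on the same unlabelled carbon, the one with the protonated carbonyl oxygen, so the chain runs C9, C6, that carbon, C5, C8. On the right, C9-C8 is a new bond. The product holds a five-membered ring. The positive charge is drawn on C6, which keeps its methyl group, while the oxygen-bearing carbon now has a hydroxyl group and a double bond to C5. C8 keeps its chlorine and is a stereocentre now.

As drawn, from left to right, this step is a Nazarov cyclisation.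

Bookkeeping: C9-C8 forms, and no bond is drawn as breaking. C9-C6 drops to a single bond, and C5-C8 drops to a single bond. Open questions for me: how long is the new bond at the saddle point, how far has it come, and what has happened to the two double bonds by then?

Length goes first. The optimised structure has C9-C8 at 2.10 Å at the transition state and C9-C8 at 1.54 Å at the product end of the path. For everything on bond changes, note the convention: the charges are IAO charges and the bond orders are of Wiberg's kind, in the IAO basis, at B3LYP-D3(BJ)/def2-SVP. Progress of the new bond: C9-C8 has covered 42% of the way to its product bond order at the transition state, with a C9-C8 bond order of 0.44. And the two old double bonds? The saddle point carries a C9-C6 bond order of 1.42 and a C5-C8 bond order of 1.31.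

Does either end of the new bond shift in charge on the way up? One end: the calculation has C9 with a charge of -0.19 e at the reactant end of the path and C9 with a charge of -0.21 e at the transition state. Other end: the computed values are C8 with a charge of -0.05 e at the reactant end of the path and C8 with a charge of -0.07 e at the transition state.

Where does the saddle point lie between the two ends? The saddle point is central, and the path has a single stage.

Now the energies. The level is ωB97M-V/def2-TZVP//B3LYP-D3(BJ)/def2-SVP in the gas phase and the energies are given in electronic energy, unless something else is named; a barrier is counted from the minimum at the reactant end of the path. How high is the climb? The step costs a barrier of 15.3 kcal/mol in electronic energy above the minimum at the reactant end of the path at ωB97M-V/def2-TZVP//B3LYP-D3(BJ)/def2-SVP in the gas phase. Where does it end? The step closes with a reaction energy of -7.0 kcal/mol in electronic energy between the minima at the two ends of the path at ωB97M-V/def2-TZVP//B3LYP-D3(BJ)/def2-SVP in the gas phase.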